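`F[C@@H:9]([CH:7]=[CH2:8])[CH2:5][C:3](c1ccccc1)=[CH2:2]`

The ring to keep in view has six atoms: C8, C7, C9, C5, C3, C2, in that order around, with C2 and C8 as the two ends that meet. The step as drawn is `F[C@@H:9]([CH:7]=[CH2:8])[CH2:5][C:3](c1ccccc1)=[CH2:2]>>F/[CH:9]=[CH:7]\[CH2:8][CH2:2][C:3](c1ccccc1)=[CH2:5]`. On the left, C9 carries the fluorine and links the double bond between C7 and C8 to the methylene carbon C5. C5 in turn sits on C3, which carries the phenyl ring and a double bond to C2. Comparing the two sides: C8-C2 forms and C9-C5 breaks. C8-C7 and C3-C2 each drop to a single bond. C7-C9 and C5-C3 each rise to a double bond. The fluorine stays on C9 throughout. As drawn, from left to right, this step is a Cope rearrangement. At the saddle point, the six atoms lie roughly as in the boat form of cyclohexane, not as in its chair form.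

Questions for later me: how high is the barrier, and counted from where? How far does that number move with the level of theory, and with a continuum solvent? And where does the step end up relative to its start?

Convention, before any energy: unless the sentence names something else, read every energy as electronic energy at ωB97M-V/def2-TZVP on geometries from B3LYP-D3(BJ)/def2-SVP in the gas phase and every barrier as measured from the reactant at its lowest located minimum. On that footing, the saddle point stands at a barrier of 46.0 kcal/mol above the reactant at its lowest located minimum, in electronic energy at ωB97M-V/def2-TZVP//B3LYP-D3(BJ)/def2-SVP in the gas phase. The other starting point is the end of the path itself, and that count yields a barrier of 43.5 kcal/mol above the minimum at the reactant end of the path, in electronic energy at ωB97M-V/def2-TZVP//B3LYP-D3(BJ)/def2-SVP in the gas phase.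

Now keep the geometries and swap the level. The barrier in electronic energy above the reactant at its lowest located minimum in the gas phase, always with the saddle point and the minima on both sides as optimised at B3LYP-D3(BJ)/def2-SVP, comes to 39.0 kcal/mol at B3LYP-D3(BJ)/def2-SVP, 38.9 kcal/mol at B3LYP-D3(BJ)/6-31G(d), 43.9 kcal/mol at M06-2X/def2-TZVP, 41.0 kcal/mol at PBE0-D3(BJ)/def2-SVP and 46.0 kcal/mol at ωB97M-V/def2-TZVP. Next, each shift against the level that produced the geometries. For the first comparison, with B3LYP-D3(BJ)/def2-SVP as the reference, B3LYP-D3(BJ)/6-31G(d)//B3LYP-D3(BJ)/def2-SVP moves the barrier, counted from the reactant at its lowest located minimum, by no more than 0.1 kcal/mol, in electronic energy in the gas phase: the two values count as about the same. For the second, with B3LYP-D3(BJ)/def2-SVP as the reference, PBE0-D3(BJ)/def2-SVP//B3LYP-D3(BJ)/def2-SVP gives a barrier, counted from the reactant at its lowest located minimum, that is 2.0 kcal/mol higher, in electronic energy in the gas phase. For the third, with B3LYP-D3(BJ)/def2-SVP as the reference, M06-2X/def2-TZVP//B3LYP-D3(BJ)/def2-SVP gives a barrier, counted from the reactant at its lowest located minimum, that is 4.9 kcal/mol higher, in electronic energy in the gas phase.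

Last, the continuum solvents, two models for each of two solvents. For the first solvent, the barrier, counted from the reactant at its lowest located minimum, moves by 0.1 kcal/mol on the way from the gas phase into a conductor-like polarizable continuum model of toluene, at B3LYP-D3(BJ)/def2-SVP, in electronic energy: the two values count as about the same, and the barrier, counted from the reactant at its lowest located minimum, moves by 0.0 kcal/mol on the way from the gas phase into the SMD (solvation model based on density) continuum model of toluene, at B3LYP-D3(BJ)/def2-SVP, in electronic energy: the two values count as about the same. For the second solvent, the barrier, counted from the reactant at its lowest located minimum, moves by 0.1 kcal/mol on the way from the gas phase into a conductor-like polarizable continuum model of acetonitrile, at B3LYP-D3(BJ)/def2-SVP, in electronic energy: the two values count as about the same, and the barrier, counted from the reactant at its lowest located minimum, moves by 0.0 kcal/mol on the way from the gas phase into the SMD (solvation model based on density) continuum model of acetonitrile, at B3LYP-D3(BJ)/def2-SVP, in electronic energy: the two values count as about the same.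

Now the destination of the step. The step has a -0.5 kcal/mol reaction energy between the minima at the two ends of the path, in electronic energy at ωB97M-V/def2-TZVP//B3LYP-D3(BJ)/def2-SVP in the gas phase. The path shows a -0.9 kcal/mol reaction energy between the minima at the two ends of the path, in electronic energy at B3LYP-D3(BJ)/def2-SVP in the gas phase.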